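Two bonds have to be made and two broken in `Clc1ccccc1-c1cccc[n:9]1.C[C:2](=[O:4])[O:7][OH:6]>>Clc1ccccc1-c1cccc[n+:9]1[O-:6].C[C:2]([OH:4])=[O:7]`: N9-O6 and H6-O4 are new on the product side, and O6-H6 and O6-O7 are gone. The step drawn here, read from left to right, is an oxidation of a pyridine at nitrogen to its N-oxide by a peracid. On the left, `Clc1ccccc1-c1cccc[n:9]1` is a pyridine, a six-membered ring of five carbons and the nitrogen N9. The ring carbon next to N9 carries a phenyl ring, and that phenyl ring has a chlorine on the carbon next to the joining bond. N9 has two ring neighbours, carries no hydrogen and is drawn without charge. Its partner `C[C:2](=[O:4])[O:7][OH:6]` is peracetic acid. Here C2 carries a methyl group, a double bond to O4 and a single bond to O7. O7 is joined to O6, and O6 carries H6. On the right, `[O-:6][n+:9]1ccccc1-c1ccccc1Cl` is the pyridine with an oxygen on its nitrogen. O6 is joined to N9 alone and carries a formal negative charge, and N9 has a formal positive charge and three neighbours: two ring carbons and O6. The second product, `C[C:2](=[O:7])[OH:4]`, is acetic acid. Its C2 bears a methyl group, and the two carbon-oxygen bonds have traded places in the drawing: O7-C2 rises to a double bond and C2-O4 drops to a single bond. H6 passes from O6 to O4, and O6 passes from O7 to N9. A reaction energy is the difference between the separate, relaxed molecules of the two sides; all energies are electronic energies in the gas phase; only the level of the energy changes: the geometries are those of B3LYP-D3(BJ)/def2-SVP. For this step the calculation gives a reaction energy of -24.5 kcal/mol at B3LYP-D3(BJ)/def2-SVP and of -20.5 kcal/mol at ωB97M-V/def2-TZVP: a shift of +4.0 kcal/mol. Among the 58 steps counted for this class, the same change of level shifts the reaction energy by +4.1 kcal/mol in the median, by +3.8 kcal/mol to +5.0 kcal/mol in eight of ten; among those counted, this step lies inside that span. Given a further step of the class, the estimate of the reaction energy at ωB97M-V/def2-TZVP is the value at B3LYP-D3(BJ)/def2-SVP plus 4.1 kcal/mol, allowing 0.9 kcal/mol (how far the span above reaches from its median); what the margin covers is the shift's spread among the counted steps, not the error of either level. For this step the rule yields -24.5 kcal/mol plus 4.1 kcal/mol, that is -20.4 kcal/mol, against -20.5 kcal/mol at ωB97M-V/def2-TZVP, 0.1 kcal/mol away, inside the margin.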